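`CO[C:4](=[O:9])[CH-:3][N+:2]#[C:5]c1ccc(F)cc1>>CO[c:4]1[o:9][c:5](-c2ccc(F)cc2)[n:2][cH:3]1`

`CO[C:4](=[O:9])[CH-:3][N+:2]#[C:5]c1cccc(C#N)c1>>CO[c:4]1[o:9][c:5](-c2cccc(C#N)c2)[n:2][cH:3]1`

The pair shown is made of two reactions of a single class: each time, from left to right as drawn, a ring closure of a C-acyl nitrile ylide to an oxazole.

The single change between the two structures is the group on C5: a 4-fluorophenyl group in the 4-fluorophenyl member, a 3-cyanophenyl group in the 3-cyanophenyl member. On the left-hand side of each reaction stands an open-chain nitrile ylide. The ester carbon C4, with its carbonyl oxygen O9, is attached to C3, which bears one hydrogen and a formal negative charge. C3 is joined to N2, which bears a formal positive charge and a triple bond to C5. On the right-hand side stands a neutral oxazole, a five-membered ring with one oxygen and one nitrogen. Its ring runs O9, C5, N2, C3, C4 and back to O9, and the methoxy group stands on C4. The new bond is C5-O9, which closes the ring. With the ring drawn in alternating single and double bonds, C4-O9 drops to a single bond, C3-C4 rises to a double bond, and the triple bond C5-N2 drops to a double bond. The formal charges on N2 and C3 are gone. The changed group sits directly on C5, an atom whose bonds change, on both sides of each reaction. Within that group, the fluorine stands para to the ring carbon attached to C5 and the cyano group stands meta to it, each away from the atoms whose bonds change.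

For both members the reaction energy is taken between the reactant and the product, each at its lowest located minimum, right-hand side less left-hand side; a difference of 1.0 kcal/mol or less is too close to call; above that, the lower reaction energy is the more negative or less positive one; reactants and products keep the structures optimised at B3LYP-D3(BJ)/def2-SVP, at whichever level their energy is computed; neither the kind of energy nor the medium changes: each number is an electronic reaction energy in the gas phase.

At B3LYP-D3(BJ)/def2-SVP, -24.0 kcal/mol is computed as the reaction energy of the 4-fluorophenyl member, -25.4 kcal/mol as that of the 3-cyanophenyl member; the 3-cyanophenyl member's reaction energy is the lower of the two, by 1.4 kcal/mol.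

Taken at B3LYP-D3(BJ)/def2-TZVP, the reaction energy is -21.1 kcal/mol in the 4-fluorophenyl member's case and -23.0 kcal/mol in the 3-cyanophenyl member's: the 3-cyanophenyl member is lower in reaction energy by 1.9 kcal/mol.

Run the 3-cyanophenyl member's reaction forwards and the 4-fluorophenyl member's backwards, on paper: the energy of that exchange is the 3-cyanophenyl member's reaction energy less the 4-fluorophenyl member's.

As the level changes, the 4-fluorophenyl member's reaction energy shifts by +2.9 kcal/mol, the 3-cyanophenyl member's by +2.4 kcal/mol; the difference reads -1.4 kcal/mol at B3LYP-D3(BJ)/def2-SVP and -1.9 kcal/mol at B3LYP-D3(BJ)/def2-TZVP and so changes by 0.5 kcal/mol.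

From 41 reactions of this class 40 pairs were formed and counted: 0.4 kcal/mol is the median size of a difference's change, 2.2 kcal/mol that of a reaction energy's shift; in eight pairs out of ten the change is 0.7 kcal/mol or less; for the 29 pairs that can be ranked at B3LYP-D3(BJ)/def2-SVP, the ranking at B3LYP-D3(BJ)/def2-TZVP is the same in 28, reversed in none and too close to call in 1; this pair was itself counted for the class.

For one more pair from the class, the difference at B3LYP-D3(BJ)/def2-SVP is kept as the estimate at B3LYP-D3(BJ)/def2-TZVP, with 0.7 kcal/mol either way covering eight cases out of ten; of the 29 ranked pairs the ranking survives in 28; a difference changes by 0.4 kcal/mol in the median, a reaction energy on its own shifts by 2.2 kcal/mol: at least twice as much; what is measured is the change of level, not the error of either level.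

The rule, applied to this pair, misses by 0.5 kcal/mol, within the 0.7 kcal/mol allowed; the ranking is the same both times: the 3-cyanophenyl member lies lower at B3LYP-D3(BJ)/def2-SVP and at B3LYP-D3(BJ)/def2-TZVP.

How often such an estimate holds was counted on some computed cases of the class; for further cases it may hold less often.

B3LYP-D3(BJ)/def2-TZVP puts the reaction energies too high: on the same geometries ωB97M-V/def2-TZVP gives -30.7 kcal/mol for the 4-fluorophenyl member and -32.6 kcal/mol for the 3-cyanophenyl member.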